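`Cl[C:4][CH2:1]c1ccncc1`

The bond to be made is H1-C4 and the bond to be broken is H1-C1, in the step `Cl[C:4][CH2:1]c1ccncc1>>Cl/[CH:4]=[CH:1]/c1ccncc1`. As drawn, from left to right, this step is a 1,2-shift of hydrogen in a singlet carbene. In the reactant, C4 carries a chlorine atom and no hydrogen, while C1 carries H1, a second hydrogen and a six-membered ring with one nitrogen atom. In the product, C4 carries chlorine and the former H1, and C1-C4 rises to a double bond.

Several things have to be known before anything can be said about this step. Where does H1 stand between the two carbons at the saddle point? How much of each bond change has happened there? How high is the climb, and where does the path end?

The two ends of the path supply the yardsticks, with H1-C1 at 1.12 Å at the reactant end of the path and H1-C4 at 1.09 Å at the product end of the path. The optimised saddle point has lengths of 1.34 Å for H1-C4 and 1.29 Å for H1-C1 at the transition state. Is this structure really the passage of H1 from one carbon to the other? It has a single imaginary frequency of 1082i cm-1. Of the stretching of the two forming and breaking bonds in the imaginary mode, H1-C4 makes up 52%, and of the stretching of the two forming and breaking bonds in the imaginary mode, H1-C1 makes up 48%.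

Lengths leave open how much bonding H1 keeps to each carbon. Here, by bond order is meant the Wiberg bond order in the IAO basis, by charge the IAO charge, at B3LYP-D3(BJ)/def2-SVP. The saddle point carries a bond order of 0.43 for H1-C4 at the transition state and a bond order of 0.47 for H1-C1. Measured against the two ends, H1-C4 has covered 42% of the way to its product bond order, and H1-C1 has covered 45% of the way to its product bond order. The pair has a synchronicity of 0.97 at the transition state. And the bond between the two carbons, which the drawing turns into a double bond? The calculation finds a bond order of 1.42 for C1-C4 at the transition state.

Where, then, does this structure lie between reactant and product? The saddle point is central, and along the path the bonds change in one stage.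

How is charge placed on the two carbons as H1 crosses? The reactant has C1 with a charge of -0.26 e at the reactant end of the path and C4 with a charge of -0.14 e. The saddle point has C1 with a charge of -0.12 e at the transition state and C4 with a charge of -0.28 e.

The height is still open. For the energies, unless the sentence names something else, read every energy as free energy (harmonic, 1 M) at ωB97M-V/def2-TZVP on geometries from B3LYP-D3(BJ)/def2-SVP in the gas phase and every barrier as measured from the minimum at the reactant end of the path. The climb to this saddle point comes out as a barrier of 8.3 kcal/mol at ωB97M-V/def2-TZVP//B3LYP-D3(BJ)/def2-SVP in the gas phase, in free energy (harmonic, 1 M), above the minimum at the reactant end of the path. Where does the step end? The computed path arrives at a reaction energy of -57.7 kcal/mol at ωB97M-V/def2-TZVP//B3LYP-D3(BJ)/def2-SVP in the gas phase, in free energy (harmonic, 1 M), between the minima at the two ends of the path.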